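The pyrone `C[c:7]1c(=O)o[cH:1][cH:6][cH:4]1` carries a methyl group on C7, and the alkyne `CO[C:3]#[C:5]C` carries a methoxy group on C3 and a methyl group on C5; the product drawn for this pair is `CO[C:3]1=[C:5](C)[C@@H:1]2OC(=O)[C@@:7]1(C)[CH:4]=[CH:6]2`. As drawn, from left to right, this step is a Diels-Alder reaction of a 2-pyrone with an alkyne.

The pyrone is a six-membered ring of five carbons and one oxygen. Its ring oxygen is bonded to C1 and to the carbonyl carbon, and that carbonyl carbon is bonded to C7. The four ring carbons C7, C4, C6 and C1 form an unbroken stretch, and each end of it has a neighbour from the ring's ester group: the carbonyl carbon at C7, the ring oxygen at C1. C7 bears the methyl group and no hydrogen, while C1, C4 and C6 bear one hydrogen each. The alkyne has no hydrogen on either of its two carbons: C3 holds the oxygen of the methoxy group, and C5 holds a methyl group.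

As drawn, the alkyne carbon with the methoxy group pairs with the pyrone carbon with the methyl group, and the alkyne carbon with the methyl group pairs with the carbon that holds the ring oxygen. Two bonds form: C7-C3 and C1-C5. In the pyrone ring, C7-C4 drops to a single bond, C6-C1 drops to a single bond, and C4-C6 rises to a double bond. C3-C5, a triple bond in the alkyne, is a double bond in the product. No bond breaks in this step as drawn.

New in the product is a six-membered carbon ring made of C7, C3, C5, C1, C6 and C4, with the ester link of oxygen and carbonyl carbon spanning C1 and C7 as a bridge. C7 now bears four carbons, and C1 bears its hydrogen, the ring oxygen and two carbons.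

Both barriers count from the separated molecules, at B3LYP-D3(BJ)/def2-SVP, with geometries and harmonic frequencies of that level, as ideal gases at 298.15 K and 1 atm each; in this class two molecules meet at the saddle point. A Gibbs free energy of activation adds to the electronic barrier the changes in zero-point energy, thermal enthalpy and, times minus the temperature, entropy. In electronic energy 18.0 kcal/mol, in free energy 33.2 kcal/mol: this reaction's correction comes to +15.2 kcal/mol. By itself the entropy term is +15.0 kcal/mol: two molecules that moved freely are one unit at the saddle point, and that motion is now vibration. Four in five of 157 counted reactions of the class show a correction from +12.4 kcal/mol to +14.8 kcal/mol, median +13.5 kcal/mol; here it lies over that range. A margin of 1.3 kcal/mol around the electronic barrier plus 13.5 kcal/mol took in at least four in five of these reactions: keep it for a further reaction. 18.0 kcal/mol plus 13.5 kcal/mol makes 31.5 kcal/mol; computed: 33.2 kcal/mol; the gap, 1.7 kcal/mol, lies outside the margin.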